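`[H]/N=[CH:4]/[C:5](C)=[CH:9]\N`

Start with C4-H4 and C9-H4: which of them has to be broken and which made in `[H]/N=[CH:4]/[C:5](C)=[CH:9]\N>>C[C:5]([CH2:9]N)=[C:4]=N`? The steps of one class all share one pattern of changing bonds between the same elements; in this step a carbon-hydrogen bond forms, a carbon-hydrogen bond breaks, a carbon-carbon single bond becomes a double bond and a carbon-carbon double bond becomes a single bond; the members are steps that start from one molecule, taken from a public data set and computed anew. Membership goes by the changing bonds and by which of them share an atom, not by what else the molecule bears; the largest member has 8 non-hydrogen atoms.

Now read the reactant along its chain. You begin at an imine: a nitrogen bearing one hydrogen, doubly bonded to C4. What else does C4 carry? It bears H4 and has a single bond to C5. C5 bears a methyl group and is doubly bonded to C9, and C9 bears one hydrogen of its own and an amino group. The two nitrogens stand at the ends of the chain. C4 and C9 are both neighbours of C5, and no bond joins them.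

Which bonds to hydrogen change? C4-H4 breaks, and C9-H4 forms in the same step. What happens in the carbon skeleton? C5-C4 rises to a double bond and C5-C9 drops to a single bond. At the saddle point, H4, C4, C5 and C9 form a ring of four atoms.

What is new in the product? It is a ketenimine: C4 now bears no hydrogen and stands between two double bonds, one to C5 and one to nitrogen. C9 now bears two hydrogens, the former H4 among them, beside its amino group.

The two barriers told here count from the minimum at the reactant end of the path; in this class one molecule passes through the saddle point; all at B3LYP-D3(BJ)/def2-SVP, geometries and harmonic frequencies too, as an ideal gas at 298.15 K and 1 atm. The Gibbs free energy of activation is the electronic barrier plus the changes in zero-point energy and thermal enthalpy, plus the entropy term, which is minus the temperature times the change in entropy. For this step the calculation gives 75.9 kcal/mol in electronic energy and 71.2 kcal/mol in free energy: its correction is -4.7 kcal/mol. By itself the entropy term is -0.1 kcal/mol: on one molecule's way to the saddle point, translation and nearly all rotation stay as they were. Four in five of 194 counted steps of the class show a correction from -4.5 kcal/mol to -2.9 kcal/mol, median -3.8 kcal/mol; this step's correction lies under that range. With 3.8 kcal/mol taken off, the electronic barrier met the barrier in free energy within 0.9 kcal/mol in at least four of five counted steps; the same serves for a further step of the class. Tried on this step: 75.9 kcal/mol with 3.8 kcal/mol taken off comes to 72.1 kcal/mol; the calculation gives 71.2 kcal/mol: 0.9 kcal/mol off, inside the margin; the margin is the greater distance from the median to an end of the range, so a step past the end nearer the median may still fall inside it.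

How often such an estimate holds was counted on some computed cases of the class; for further cases it may hold less often.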